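`C[CH2:6][OH:1].C[C@@H](F)[CH:5]=[O:7]>>C[CH:6]=[O:1].C[C@@H](F)[CH2:5][OH:7]`

`C[CH2:6][OH:1].COC(=O)C[C@H](C)[CH:5]=[O:7]>>C[CH:6]=[O:1].COC(=O)C[C@H](C)[CH2:5][OH:7]`

The pair shown is made of two reactions of a single class: from left to right as drawn, an uncatalysed transfer of two hydrogens from an alcohol to a carbonyl group each time.

In the fluoro member and the (methoxycarbonyl)methyl member alike, the alcohol `C[CH2:6][OH:1]` stands on the left-hand side and the aldehyde `C[CH:6]=[O:1]` on the right-hand side, and the bonds drawn to form or break are the same. The second molecule on the left-hand side is an aldehyde in each reaction: `C[C@@H](F)[CH:5]=[O:7]` in the fluoro member and `COC(=O)C[C@H](C)[CH:5]=[O:7]` in the (methoxycarbonyl)methyl member. Its counterpart on the right-hand side is a primary alcohol: `C[C@@H](F)[CH2:5][OH:7]` in the fluoro member and `COC(=O)C[C@H](C)[CH2:5][OH:7]` in the (methoxycarbonyl)methyl member. The right-hand side has two bonds that the left-hand side lacks, H6-C5 and H1-O7. Gone are H6-C6 and O1-H1. C6-O1 rises to a double bond, and C5-O7 drops to a single bond. The one group that is changed is the fluoro group of the fluoro member, which the (methoxycarbonyl)methyl group replaces in the other reaction. On both sides of each reaction, this group sits on the carbon next to C5, and it stands on no atom whose bonds change. The fluorine atom and the methylene carbon of the other group each lie two bonds from C5, and the ester carbon lies three bonds from it. Neither group belongs to the molecule that holds C6 and O1.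

In the solvent model no structure is relaxed again: reactants and products stand as optimised in the gas phase; both reaction energies are defined alike: the difference between the separate, relaxed molecules of the two sides, with the left-hand side subtracted; two reaction energies within 1.0 kcal/mol of each other are too close to call; otherwise the more negative one is named as the lower; only the medium changes; the reaction energies stay electronic and at B3LYP-D3(BJ)/def2-SVP.

The fluoro member has a reaction energy of -5.2 kcal/mol in the gas phase, the (methoxycarbonyl)methyl member one of -3.4 kcal/mol, so that the fluoro member lies 1.8 kcal/mol lower.

For the reaction energy in a conductor-like polarizable continuum model of toluene the calculation returns -5.3 kcal/mol for the fluoro member and -2.6 kcal/mol for the (methoxycarbonyl)methyl member; the two differ by 2.7 kcal/mol, with the fluoro member the lower.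

On paper, the (methoxycarbonyl)methyl member's reaction forwards and the fluoro member's backwards add up to an exchange, whose energy is the (methoxycarbonyl)methyl member's reaction energy less the fluoro member's.

From the gas phase to the conductor-like model of toluene, -0.1 kcal/mol is the shift of the fluoro member's reaction energy and +0.8 kcal/mol that of the (methoxycarbonyl)methyl member's; with its sign, the difference is +1.8 kcal/mol before and +2.7 kcal/mol after the change, 0.9 kcal/mol apart.

For this class the count runs over 242 pairs, which draw on 215 reactions: this change of medium shifts a reaction energy by 0.5 kcal/mol and the difference within a pair by 0.3 kcal/mol, median sizes; in eight pairs out of ten the difference changes by at most 0.6 kcal/mol; of 153 pairs with a lower member in the gas phase, that member is still the lower in the conductor-like model of toluene in 146, the other one in none, and the call is too close in 7; this pair was itself counted.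

Given a further pair from this class, no correction is applied: the difference in the gas phase is taken over in the conductor-like model of toluene, and eight times out of ten that misses by 0.6 kcal/mol or less; in 146 of the 153 ranked pairs the lower member stays the same; single reaction energies are shifted more, but less than twice as much: 0.5 kcal/mol against 0.3 kcal/mol in the median; the 0.6 kcal/mol reflects how the differences scatter, not how accurate the continuum model is.

Held against that rule, this pair's difference changes by 0.9 kcal/mol, outside the rule's 0.6 kcal/mol; the fluoro member stays the lower member, in the gas phase and in the conductor-like model of toluene.

How often such an estimate holds was counted on some computed cases of the class; for further cases it may hold less often.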